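Which groups sit on and next to the reacting atoms of `COC[NH2+:5][BH3-:1].C/[N:7]=[CH:8]/C1CC1>>COC[NH:5][BH2:1].C[NH:7][CH2:8]C1CC1`? As drawn, from left to right, this step is a transfer of two hydrogens from an amine borane to an imine.

What surrounds the two atoms that give up hydrogen? In the amine borane `COC[NH2+:5][BH3-:1]`, N5 carries a methoxymethyl group, two hydrogens and the boron B1, and B1 carries three hydrogens. N5 bears a formal positive charge and B1 a formal negative charge.

What surrounds the two atoms that take up hydrogen? In the imine `C/[N:7]=[CH:8]/C1CC1`, N7 carries a methyl group and C8 carries a cyclopropyl group and one hydrogen, and a double bond joins the two atoms.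

Which bonds change? H5 passes from N5 to N7: H5-N5 breaks and H5-N7 forms. H1 passes from B1 to C8: B1-H1 breaks and H1-C8 forms. C8-N7 drops to a single bond.

What stands at the end? In `COC[NH:5][BH2:1]`, N5 keeps one hydrogen and B1 keeps two, and neither atom bears a formal charge. In `C[NH:7][CH2:8]C1CC1`, N7 carries the methyl group and the former H5, and C8 carries the cyclopropyl group, its original hydrogen and the former H1.

The level is B3LYP-D3(BJ)/def2-SVP throughout, and the kind of energy is electronic; a solvent model enters by single points alone, on the geometries optimised in the gas phase; the zero of every barrier is the separated molecules. In the gas phase this step's barrier is 7.5 kcal/mol; in a conductor-like polarizable continuum model of acetonitrile it is 14.5 kcal/mol, a shift of +7.0 kcal/mol with the change of medium. With 122 steps of this class counted, eight of ten shifts lie from +6.9 kcal/mol to +11.1 kcal/mol, around a median of +9.4 kcal/mol; this step, itself not counted, lies within that span. As for a further step of this class, its barrier in the gas phase plus 9.4 kcal/mol stands for the one in the conductor-like model of acetonitrile; the margin that goes with the estimate is 2.5 kcal/mol, the span's greatest distance from the median; that margin is on the change of medium alone. Carried out on this step, the rule gives 7.5 kcal/mol plus 9.4 kcal/mol, that is 16.9 kcal/mol, and the calculation in the conductor-like model of acetonitrile has 14.5 kcal/mol, a distance of 2.4 kcal/mol, inside the margin; the barrier in the gas phase, left as it is, lies 7.0 kcal/mol from the value computed in the conductor-like model of acetonitrile. B3LYP-D3(BJ)/def2-SVP puts this step's gas-phase barrier too low: on the same geometries ωB97M-V/def2-TZVP gives 15.1 kcal/mol.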